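`CC[CH:2]=[N+:8]=[N-:4].C[C:1](C)=[CH2:5]`

As drawn, an ethyl group sits on C2, the carbon end of the diazo compound, and two methyl groups sit on C1, the substituted end of the alkene, whose other end, C5, is a methylene carbon: `CC[CH:2]=[N+:8]=[N-:4].C[C:1](C)=[CH2:5]>>CC[C@@H:2]1[N:8]=[N:4][C:1](C)(C)[CH2:5]1`.

As drawn, from left to right, this step is a 1,3-dipolar cycloaddition of a diazo compound to an alkene.

On the left stand two separate molecules. In `CC[CH:2]=[N+:8]=[N-:4]`, the chain C2, N8, N4 is drawn with a positive formal charge on N8 and a negative one on N4; in `[CH2:5]=[C:1](C)C`, the carbon-carbon double bond lies between C1 and C5. On the right stands one molecule, `CC[C@H:2]1[CH2:5][C:1](C)(C)[N:4]=[N:8]1`, a ring of five atoms: C2, N8, N4, C1 and C5. Its drawing carries formal charges on no atom. Two bonds are new on the product side: C2-C5 joins the carbon end of the diazo compound to the methylene carbon, and N4-C1 joins the terminal nitrogen to the carbon bearing the two methyl groups. The drawing loses no connection between atoms: C5-C1 drops to a single bond, and C2-N8 drops to a single bond. C2 becomes a stereocentre, drawn in one configuration.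

The class is one in which two molecules become one; each reaction energy is the difference between the separate, relaxed molecules of the two sides: what the product side has, less what the reactant side has; a single level serves throughout, B3LYP-D3(BJ)/def2-SVP in the gas phase, for geometries and harmonic frequencies too; 298.15 K, every species an ideal gas at 1 atm. This step's reaction energy is -36.4 kcal/mol in electronic energy and -17.8 kcal/mol in free energy: a correction of +18.6 kcal/mol. By itself the entropy term is +15.0 kcal/mol: of two molecules' translation and rotation only one molecule's is left in the product; beside the entropy term stands +3.6 kcal/mol of zero-point energy and thermal enthalpy. Over all 22,021 computed steps in which two molecules become one, whatever their class, none larger than 28 non-hydrogen atoms, +18.1 kcal/mol is the median correction, and from +16.1 kcal/mol to +19.7 kcal/mol lie four in five; where no class is known, add 18.1 kcal/mol to the electronic reaction energy and keep a margin of 2.0 kcal/mol. That margin comes from the classes counted, most of them cycloadditions, and does not hold for every class: many steps that join two molecules add only about 15 kcal/mol. +18.4 kcal/mol is the median correction of 719 counted steps of this one class; four in five of them lie from +17.2 kcal/mol to +19.5 kcal/mol; this step's own correction lies inside that range. On a further step of the class the estimate of the reaction energy in free energy is its electronic reaction energy plus 18.4 kcal/mol, give or take 1.2 kcal/mol (how far that range reaches from its median); what the margin covers is the correction's spread, not the error of a reaction energy. The coarser rule, worked on this step, gives -18.3 kcal/mol where the calculation has -17.8 kcal/mol: 0.5 kcal/mol apart, inside the coarser rule's margin of 2.0 kcal/mol. By the class's rule the estimate is -36.4 kcal/mol plus 18.4 kcal/mol, or -18.0 kcal/mol: a gap of 0.2 kcal/mol to the computed -17.8 kcal/mol, inside that rule's margin of 1.2 kcal/mol; on this step the class's rule is the closer of the two.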